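A: In `O=[N+]([O-])c1ccc([C:2]2=[CH:3][C:4](=O)[C@H:8]2F)cc1>>O=[N+]([O-])c1ccc(/[C:2]([CH:3]=[C:4]=O)=[CH:8]\F)cc1` the bond that has to break is C4-C8, and no bond forms. The ring opens there, and nothing leaves the molecule: reactant and product hold the same atoms.

B: What else changes in the drawing?

A: C3-C2 drops to a single bond. C2-C8 rises to a double bond. C4-C3 rises to a double bond as well. C4 keeps its oxygen and ends with two double bonds, one to that oxygen and one to C3.

B: And the groups on those atoms?

A: The ring drawn in `O=[C:4]1[CH:3]=[C:2](c2ccc([N+](=O)[O-])cc2)[C@@H:8]1F` has four atoms, one of them a carbonyl carbon. Going round it, the atoms are C2, C3, C4 and C8. The nitrophenyl group stands on C2, C3 carries one hydrogen, and C8 carries the fluorine and one hydrogen.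

B: Where is the fork, if both routes break the same bond?

A: At C2-C8. C8 carries fluorine and hydrogen, C2 carries two different groups, so that double bond comes out in two forms. One path ends at the Z-alkene `O=C=C/C(=C/F)c1ccc([N+](=O)[O-])cc1`, the other at the E-alkene `O=C=C/C(=C\F)c1ccc([N+](=O)[O-])cc1`. The Z-alkene path is drawn from `O=C1C=C(c2ccc([N+](=O)[O-])cc2)[C@@H]1F` and the E-alkene path from `O=C1C=C(c2ccc([N+](=O)[O-])cc2)[C@H]1F`, its mirror image, but either enantiomer can take either path.

B: So the two paths differ by name, and the bond list is the same. What stays open?

A: Three questions. How high is each barrier? What does C4-C8 look like at each transition state? How do the two products lie against the reactant?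

B: Take the height.

A: What follows is electronic energy at ωB97M-V/def2-TZVP on geometries from B3LYP-D3(BJ)/def2-SVP in the gas phase wherever nothing else is named, with each barrier counted from the reactant at its lowest located minimum. Between the two paths, going from the Z-alkene path to the E-alkene path raises the barrier in electronic energy above the reactant at its lowest located minimum at ωB97M-V/def2-TZVP//B3LYP-D3(BJ)/def2-SVP in the gas phase by 11.1 kcal/mol, from 25.7 kcal/mol to 36.8 kcal/mol.

B: Where does that leave the pair?

A: The Z-alkene path is favoured over the E-alkene path, of the paths computed.

B: Now the transition states. What do they show for C4-C8 on each path?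

A: The bond orders are of Wiberg's kind, in the IAO basis, at B3LYP-D3(BJ)/def2-SVP. Set side by side, the two paths are about the same in the C4-C8 distance and the share of its change in bond order that C4-C8 has made, all at the transition state.

B: And where on the path does each saddle point stand?

A: In the calculation, the transition state is central in both paths.

B: Those are the geometry questions. Now the other ends of the paths: the two alkenes against their reactants.

A: For the two ring openings, the reaction energy in electronic energy between the reactant and the product, each at its lowest located minimum at ωB97M-V/def2-TZVP//B3LYP-D3(BJ)/def2-SVP in the gas phase on the Z-alkene path, 1.1 kcal/mol, is higher than that on the E-alkene path, -1.2 kcal/mol.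

B: One check remains. What do the barriers look like at the level that supplied the geometries?

A: There, the barrier in electronic energy above the reactant at its lowest located minimum at B3LYP-D3(BJ)/def2-SVP in the gas phase on the Z-alkene path, 22.0 kcal/mol, is lower than that on the E-alkene path, 33.8 kcal/mol.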